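`CO/[CH:2]=[CH:7]/[CH:8]=[CH2:3].C/[CH:4]=[CH:6]/C=O`

Let us draw the ring of atoms in which the bonds change: C2, C7, C8, C3, C4 and C6, six reacting atoms that close into a ring at the saddle point, in the endo arrangement with the diene part s-cis. The diene is `CO/[CH:2]=[CH:7]/[CH:8]=[CH2:3]`, with the methoxy group on C2 and a plain methylene end at C3. Its partner is `C/[CH:4]=[CH:6]/C=O`, with the methyl group on C4 and the aldehyde group on C6. The product is `CO[C@H:2]1[CH:7]=[CH:8][CH2:3][C@H:4](C)[C@H:6]1C=O`.

We read the changes off the drawing. C3-C4 forms and C2-C6 forms, which makes two new bonds. C3-C8 drops to a single bond, C7-C2 drops to a single bond, and C4-C6 drops to a single bond. C8-C7 rises to a double bond.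

Now the question that interests us today. How high is the barrier of this step, and how does that number depend on the level at which we ask? We need a convention for that, and here it is: barriers are counted from the separated molecules; unless something else is named they are given in electronic energy, in the gas phase, at B3LYP-D3(BJ)/def2-SVP. The saddle point and the minima on both sides were optimised at that level; each other level is a single point on those structures.

For the geometry's own level the calculation gives a barrier of 10.4 kcal/mol in electronic energy above the separated molecules at B3LYP-D3(BJ)/def2-SVP in the gas phase. On the product side we find a reaction energy in electronic energy between the separate, relaxed molecules of the two sides at B3LYP-D3(BJ)/def2-SVP in the gas phase that comes to -33.8 kcal/mol.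

What happens when we leave the dispersion term away? We then obtain a barrier of 21.0 kcal/mol in electronic energy above the separated molecules at B3LYP/def2-SVP//B3LYP-D3(BJ)/def2-SVP in the gas phase. Put as a shift, at B3LYP-D3(BJ)/def2-SVP, in electronic energy, the D3(BJ) dispersion term lowers the barrier, counted from the separated molecules, by 10.6 kcal/mol. The same level yields a reaction energy in electronic energy between the separate, relaxed molecules of the two sides at B3LYP/def2-SVP//B3LYP-D3(BJ)/def2-SVP in the gas phase that comes to -23.9 kcal/mol.

Next on the board comes another level with the same basis set. Here the single points return a barrier of 8.6 kcal/mol in electronic energy above the separated molecules at PBE0-D3(BJ)/def2-SVP//B3LYP-D3(BJ)/def2-SVP in the gas phase. Against our starting level, going from B3LYP-D3(BJ)/def2-SVP to PBE0-D3(BJ)/def2-SVP//B3LYP-D3(BJ)/def2-SVP, in electronic energy in the gas phase, lowers the barrier, counted from the separated molecules, by 1.8 kcal/mol. Beside it we write a reaction energy in electronic energy between the separate, relaxed molecules of the two sides at PBE0-D3(BJ)/def2-SVP//B3LYP-D3(BJ)/def2-SVP in the gas phase that comes to -43.3 kcal/mol.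

The third name in that basis set comes next. This one has a barrier of 13.8 kcal/mol in electronic energy above the separated molecules at ωB97X-D/def2-SVP//B3LYP-D3(BJ)/def2-SVP in the gas phase. As a shift, going from B3LYP-D3(BJ)/def2-SVP to ωB97X-D/def2-SVP//B3LYP-D3(BJ)/def2-SVP, in electronic energy in the gas phase, raises the barrier, counted from the separated molecules, by 3.4 kcal/mol. For the whole step we note a reaction energy in electronic energy between the separate, relaxed molecules of the two sides at ωB97X-D/def2-SVP//B3LYP-D3(BJ)/def2-SVP in the gas phase that comes to -41.9 kcal/mol.

What does the other basis set on our list say? With it we get a barrier of 12.0 kcal/mol in electronic energy above the separated molecules at PBE0-D3(BJ)/def2-TZVP//B3LYP-D3(BJ)/def2-SVP in the gas phase. The product side comes with a reaction energy in electronic energy between the separate, relaxed molecules of the two sides at PBE0-D3(BJ)/def2-TZVP//B3LYP-D3(BJ)/def2-SVP in the gas phase that comes to -36.3 kcal/mol. And for the last line of the board, going from B3LYP-D3(BJ)/def2-SVP to PBE0-D3(BJ)/def2-TZVP//B3LYP-D3(BJ)/def2-SVP, in electronic energy in the gas phase, raises the barrier, counted from the separated molecules, by 1.6 kcal/mol.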